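The reactant `C[S@](=O)C1(C#N)CCC1` is a cyclobutane with a methylsulfinyl group and a cyano group on the same ring carbon. The step as drawn is `C[S@:8](=[O:3])[C:9]1(C#N)CC[CH2:5]1>>C[S:8][OH:3].N#C[C:9]1=[CH:5]CC1`. As drawn, from left to right, this step is a sulfoxide syn elimination. Ring carbon C9 bears the cyano group and the sulfur S8, which carries the methyl group and the oxygen O3; the neighbouring ring carbon C5 is a methylene carbon and bears H5. H5-C5 breaks and H5-O3 forms, while C9-S8 breaks in the same step. S8-O3 drops to a single bond, and C5-C9 rises to a double bond, which gives the cyclobutene `N#C[C:9]1=[CH:5]CC1`, with the cyano group on C9 and one hydrogen on C5. In the other product, `C[S:8][OH:3]`, S8 is bonded to the methyl group and O3, and O3 bears the former H5. Gas phase, electronic energies, barriers from the reactant at its lowest located minimum; the geometries come from B3LYP-D3(BJ)/def2-SVP. This step's barrier reads 23.4 kcal/mol at B3LYP-D3(BJ)/def2-SVP and 30.6 kcal/mol at B3LYP-D3(BJ)/def2-TZVP, a move by +7.2 kcal/mol. Computed alike, 121 steps of its class show a median move of +6.1 kcal/mol; between +5.0 kcal/mol and +7.2 kcal/mol fall eight of ten moves: this step lies at the upper edge of that span. For a next step computed alike, put the B3LYP-D3(BJ)/def2-TZVP barrier at the B3LYP-D3(BJ)/def2-SVP barrier plus the class's median, allowance 1.1 kcal/mol: no fewer than eight of ten counted steps lay within the allowance. This step's own barriers, 23.4 kcal/mol at B3LYP-D3(BJ)/def2-SVP and 30.6 kcal/mol at B3LYP-D3(BJ)/def2-TZVP, differ by 7.2 kcal/mol; the sum with the median, 29.5 kcal/mol, is 1.1 kcal/mol off, within the allowance. The 121 steps counted do not include this step. This step's barrier is better taken from ωB97M-V/def2-TZVP, which on the same geometries gives 37.7 kcal/mol.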